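`CCC[C:8](=[O:3])[CH2:2][B:9](C)C`

A propyl chain and a methylene carbon, C2, sit on the carbonyl carbon C8 in the reaction as drawn: `CCC[C:8](=[O:3])[CH2:2][B:9](C)C>>CCC[C:8]([O:3][B:9](C)C)=[CH2:2]`. C2 carries two hydrogens and the boron atom B9, and B9 carries two methyl groups beside C2. O3 is bonded to C8 alone.

The step drawn here, read from left to right, is a 1,3-shift of boron from carbon to oxygen in an alpha-boryl ketone.

What is the reactant? It is a ketone with a five-carbon chain: the three carbons of the propyl group, then C8, then C2 at the end. The carbonyl group stands one atom in from the end that holds boron. B9 has three bonds, all to carbon, and the molecule holds no ring and no formal charge.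

Which bonds change? Four, all among the atoms B9, C2, C8 and O3. B9-O3 forms. B9-C2 breaks. C2-C8 rises to a double bond, and C8-O3 drops to a single bond. C2 and O3 are both bonded to C8 on each side of the arrow, so the dimethylboryl group alone changes its point of attachment, and the carbon skeleton stays as it is.

What is new in the product? O3 now bears the dimethylboryl group through a single bond, and C2 is a terminal methylene, double-bonded to C8 and free of boron.

What takes no part? The propyl chain on C8, the two methyl groups on B9 and the two hydrogens on C2 stand outside all four changes. The product is an isomer of the reactant, also with no ring and no formal charge.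

The geometries come from B3LYP-D3(BJ)/def2-SVP; the barriers, electronic energies in the gas phase, count from the reactant at its lowest located minimum. Between B3LYP-D3(BJ)/def2-SVP and ωB97M-V/def2-TZVP this step's barrier moves by -1.8 kcal/mol: from 10.4 kcal/mol to 8.6 kcal/mol. Over 50 steps of the class, computed alike, that change has a median of -1.9 kcal/mol; its middle eight tenths run from -2.9 kcal/mol to -0.8 kcal/mol: this step lies inside that span. A next step of this class computed alike: its barrier at B3LYP-D3(BJ)/def2-SVP plus the class's median, give or take 1.1 kcal/mol, is what to expect at ωB97M-V/def2-TZVP: it held in eight of ten or more of these steps. This step's own sum, 8.5 kcal/mol, misses its barrier at ωB97M-V/def2-TZVP by 0.1 kcal/mol: within the allowance; without the median added the miss is 1.8 kcal/mol; this step is itself among the 50 steps counted.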